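`COC(=O)[N-:7][N+:6](C)=[CH2:8].C/[CH:4]=[CH:1]\CC#N`

I have two new bonds to make, C8-C1 and N7-C4, and this is the step that makes them: `COC(=O)[N-:7][N+:6](C)=[CH2:8].C/[CH:4]=[CH:1]\CC#N>>COC(=O)[N:7]1[N:6](C)[CH2:8][C@@H:1](CC#N)[C@H:4]1C`. The step drawn here, read from left to right, is a 1,3-dipolar cycloaddition of an azomethine imine to an alkene.

I read the partners. N7 carries the negative charge and the ester group. N6 carries the positive charge and a methyl group, and it has a double bond to the methylene end C8. In the alkene, C4 carries a methyl group and C1 carries the arm with the cyano group. C8 goes to C1, and N7 goes to C4. N7 and N6 stay joined, so the new bonds close a ring of five atoms in the product: N7, N6, C8, C1 and C4. C8-N6 drops to a single bond. C1-C4 drops to a single bond.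

Now the calculation. The saddle point, which has the endo shape with the methyl group as reference, and the minima on both sides were optimised at B3LYP-D3(BJ)/def2-SVP. Every other level is a single point on those structures. I have three questions. How high is the saddle point at the level of the optimisation? What does each other level give for it? How far does each of them stand from the level of the optimisation?

I fix the convention: here the level is B3LYP-D3(BJ)/def2-SVP in the gas phase, energies are told in electronic energy and a barrier is measured from the separated molecules, save where something else is named. The calculation starts me with a barrier that comes to 4.1 kcal/mol above the separated molecules, in electronic energy at B3LYP-D3(BJ)/def2-SVP in the gas phase. I keep the same functional, change the basis set, and write down a barrier that comes to 9.3 kcal/mol above the separated molecules, in electronic energy at B3LYP-D3(BJ)/def2-TZVP//B3LYP-D3(BJ)/def2-SVP in the gas phase. Now I change the functional, and the computed result is a barrier that comes to 9.6 kcal/mol above the separated molecules, in electronic energy at ωB97M-V/def2-TZVP//B3LYP-D3(BJ)/def2-SVP in the gas phase. The remaining functional brings a barrier that comes to 11.3 kcal/mol above the separated molecules, in electronic energy at ωB97X-D/def2-TZVP//B3LYP-D3(BJ)/def2-SVP in the gas phase.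

Next I turn to the product side, in the same order of levels. I begin with a reaction energy that comes to -46.7 kcal/mol between the separate, relaxed molecules of the two sides, in electronic energy at B3LYP-D3(BJ)/def2-SVP in the gas phase. The change of basis set gives a reaction energy that comes to -38.4 kcal/mol between the separate, relaxed molecules of the two sides, in electronic energy at B3LYP-D3(BJ)/def2-TZVP//B3LYP-D3(BJ)/def2-SVP in the gas phase. The second functional gives a reaction energy that comes to -49.0 kcal/mol between the separate, relaxed molecules of the two sides, in electronic energy at ωB97M-V/def2-TZVP//B3LYP-D3(BJ)/def2-SVP in the gas phase. The third gives a reaction energy that comes to -47.7 kcal/mol between the separate, relaxed molecules of the two sides, in electronic energy at ωB97X-D/def2-TZVP//B3LYP-D3(BJ)/def2-SVP in the gas phase.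

That leaves my third question, and I keep the order. For the change of basis set, in electronic energy in the gas phase, the change from B3LYP-D3(BJ)/def2-SVP to B3LYP-D3(BJ)/def2-TZVP//B3LYP-D3(BJ)/def2-SVP raises the barrier, counted from the separated molecules, by 5.2 kcal/mol. For the second functional, in electronic energy in the gas phase, the change from B3LYP-D3(BJ)/def2-SVP to ωB97M-V/def2-TZVP//B3LYP-D3(BJ)/def2-SVP raises the barrier, counted from the separated molecules, by 5.5 kcal/mol. For the third, in electronic energy in the gas phase, the change from B3LYP-D3(BJ)/def2-SVP to ωB97X-D/def2-TZVP//B3LYP-D3(BJ)/def2-SVP raises the barrier, counted from the separated molecules, by 7.2 kcal/mol.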